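`C[C:1](O)=[O:6].N[C:3](=O)[C:4](=O)[NH2:7]`

With C1-C3 and O6-H7 to be made and C4-C3 and N7-H7 to be broken in `C[C:1](O)=[O:6].N[C:3](=O)[C:4](=O)[NH2:7]>>C[C:1](O)([OH:6])[C:3](N)=O.O=[C:4]=[NH:7]`, what barrier does this step have in two kinds of calculation on one set of geometries, where does it stand among the steps of its class, and what allowance does that give a next step of the class?

The bonds that change in this step: a carbon-carbon bond forms, a hydrogen-oxygen bond forms, a carbon-carbon bond breaks, a hydrogen-nitrogen bond breaks, a carbon-nitrogen single bond becomes a double bond and a carbon-oxygen double bond becomes a single bond; the members of its class, steps that start from two molecules, drawn from a public data set and recomputed here, share this pattern. In the steps of one class the same bonds change and the same ones share an atom; the members have at most 10 non-hydrogen atoms.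

The first reactant is acetic acid. Its carboxyl carbon C1 bears a methyl group, a hydroxyl group and the doubly bonded oxygen O6. The second reactant is oxamide, two amide carbons joined directly to each other. C3 bears a doubly bonded oxygen and an amino group, and C4 bears a doubly bonded oxygen and the amino nitrogen N7, one of whose two hydrogens is H7. The new C1-C3 bond links the carboxyl carbon of the acid to one amide carbon of oxamide, and the new O6-H7 bond puts the hydrogen from N7 on the oxygen of the acid. At the saddle point the reacting atoms C1, C3, C4, N7, H7 and O6 form a ring of six atoms. In the product `C[C:1](O)([OH:6])[C:3](N)=O`, C1 is a saturated carbon bearing the methyl group, two hydroxyl groups, one of them O6 with the former H7, and the amide carbon C3. The other product is isocyanic acid, `[NH:7]=[C:4]=O`, with C4 doubly bonded to N7 and to its oxygen, and N7 bearing one hydrogen.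

Gas phase, electronic energies, barriers from the separated molecules; the geometries come from B3LYP-D3(BJ)/def2-SVP. The barrier of this step: 78.4 kcal/mol at M06-2X/def2-TZVP; 81.0 kcal/mol at ωB97M-V/def2-TZVP; the move, +2.6 kcal/mol. The 98 steps of its class computed alike show +1.6 kcal/mol in the median for that change, eight of ten between +0.6 kcal/mol and +2.7 kcal/mol: this step lies inside that span. What carries over to a next step computed alike is the barrier at M06-2X/def2-TZVP plus the class's median, with an allowance of 1.1 kcal/mol, as an estimate of the barrier at ωB97M-V/def2-TZVP: eight of ten or more of the counted steps lay inside. Taken as it is, this step's barrier at M06-2X/def2-TZVP misses the one at ωB97M-V/def2-TZVP by 2.6 kcal/mol; adding the median gives 80.0 kcal/mol and leaves 1.0 kcal/mol: within the allowance. This step is itself among the 98 steps counted.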